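Two reactions stand side by side as drawn: the hydrogen member, `C[B:3](C)[O:2][CH:6]=[CH2:4].[CH2:5]=[O:7]>>C[B:3](C)[O:7][CH2:5][CH2:4][CH:6]=[O:2]`, and the methyl member, `C[B:3](C)[O:2][CH:6]=[CH2:4].C[CH:5]=[O:7]>>C[B:3](C)[O:7][C@H:5](C)[CH2:4][CH:6]=[O:2]`. Taken from left to right as drawn, each of the two reactions is an aldol addition of a boron enolate to an aldehyde over a ring of six in which boron passes from the enolate's oxygen to the aldehyde's.

A single group separates the two: where the hydrogen member has a hydrogen on C5, the methyl member has a methyl group. On the left-hand side of both members stand two molecules, the boron enolate `C[B:3](C)[O:2][CH:6]=[CH2:4]` and an aldehyde, `[CH2:5]=[O:7]` in the hydrogen member and `C[CH:5]=[O:7]` in the methyl member. On the right-hand side stands one molecule, `C[B:3](C)[O:7][CH2:5][CH2:4][CH:6]=[O:2]` in the hydrogen member and `C[B:3](C)[O:7][C@H:5](C)[CH2:4][CH:6]=[O:2]` in the methyl member. In both members, C4-C5 is a new bond, B3-O7 is a new bond, and O2-B3 is lost. C6-O2 rises to a double bond, C4-C6 drops to a single bond, and O7-C5 drops to a single bond. The changed group therefore sits directly on an atom whose bonds change, C5, on the left-hand side and on the right-hand side alike.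

A reaction energy is, for both members, the difference between the separate, relaxed molecules of the two sides, left-hand side subtracted from right-hand side; what is compared throughout is the electronic reaction energy at B3LYP-D3(BJ)/def2-SVP; which member has the lower, that is the more negative, reaction energy is said only for differences above 1.0 kcal/mol; reactants and products keep their gas-phase structures, and the solvent model is applied to these in a single-point calculation. For the reaction energy in the gas phase the calculation returns -33.5 kcal/mol for the hydrogen member and -28.0 kcal/mol for the methyl member; the two differ by 5.5 kcal/mol, with the hydrogen member the lower. In a conductor-like polarizable continuum model of acetonitrile the reaction energy of the hydrogen member is -32.8 kcal/mol and that of the methyl member -26.7 kcal/mol: the hydrogen member is lower in reaction energy by 6.1 kcal/mol. The methyl member's reaction energy less the hydrogen member's equals the energy of an exchange on paper, in which the methyl member's reaction runs forwards and the hydrogen member's backwards. The shifts from the gas phase to the conductor-like model of acetonitrile are +0.7 kcal/mol (the hydrogen member) and +1.3 kcal/mol (the methyl member); the difference was +5.5 kcal/mol and becomes +6.1 kcal/mol: a change of 0.6 kcal/mol. Within the class (43 counted pairs from 38 reactions), the median sizes are 0.8 kcal/mol for the shift of a reaction energy and 0.5 kcal/mol for the change of a difference; in eight pairs out of ten the change stays at 1.0 kcal/mol or less; of 29 pairs with a lower member in the gas phase, that member is still the lower in the conductor-like model of acetonitrile in 27, the other one in none, and the call is too close in 2; this pair was itself counted for the class. Looking ahead to the next pair of this class, estimate the difference in the conductor-like model of acetonitrile by the one in the gas phase; eight times out of ten the two lie within 1.0 kcal/mol; the ranking is kept in 27 of 29 ranked pairs; for a single reaction energy the median shift is 0.8 kcal/mol: above a difference's 0.5 kcal/mol, yet under twice that; the counts compare one setting with the other and give no verdict on the continuum model. This pair: a change of 0.6 kcal/mol in the difference, within the 1.0 kcal/mol that covers eight pairs in ten; the hydrogen member stays the lower member, in the gas phase and in the conductor-like model of acetonitrile.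

How often such an estimate holds was counted on some computed cases of the class; for further cases it may hold less often.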